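`C[C:8](=[CH2:3])[N-:5][N+:7]#[C:1]c1ccccc1`

A phenyl ring on C1, a methyl group on C8 and a bare methylene end at C3 are the groups at the reacting atoms in `C[C:8](=[CH2:3])[N-:5][N+:7]#[C:1]c1ccccc1>>C[C:8]1=[N:5][N:7]=[C:1](c2ccccc2)[CH2:3]1`. The step drawn here, read from left to right, is a 1,5-electrocyclisation of an N-vinyl nitrile imine.

The reactant `[CH2:3]=[C:8](C)[N-:5][N+:7]#[C:1]c1ccccc1` is an open chain running C1, N7, N5, C8, C3, with the phenyl ring on one end. C1 has two neighbours, the phenyl ring and N7, and it is joined to N7 by a triple bond. N7 carries the formal positive charge and its neighbour N5 carries the formal negative charge. N5 is joined to C8 by a single bond. C8 holds the methyl group and a double bond to C3, and C3 holds two hydrogens.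

The two ends of the chain, C1 and C3, are the atoms that meet. C1-C3 is the one new bond, and no bond breaks. C8-C3 drops to a single bond, and N5-C8 rises to a double bond. C1-N7 is a triple bond on the left of the drawing and a double bond on the right. N5-N7 is drawn as a single bond on both sides. No atom is lost and no hydrogen changes place.

What is new in the product `C[C:8]1=[N:5][N:7]=[C:1](c2ccccc2)[CH2:3]1` is a five-membered ring with no formal charges. In it, C1 bears the phenyl ring, C8 bears the methyl group, and C3 keeps its two hydrogens between them.

Barriers from the reactant at its lowest located minimum, in electronic energy, in the gas phase, on geometries optimised at B3LYP-D3(BJ)/def2-SVP. This step's barrier reads 17.1 kcal/mol at B3LYP-D3(BJ)/def2-SVP and 16.0 kcal/mol at B3LYP-D3(BJ)/def2-TZVP, a move by -1.1 kcal/mol. Its class, 100 steps computed alike, has a median of -1.2 kcal/mol for that change, with eight of ten from -1.5 kcal/mol to -0.8 kcal/mol: this step lies inside that span. For a next step of this class computed alike: add the class's median to the barrier at B3LYP-D3(BJ)/def2-SVP and allow for 0.4 kcal/mol: in eight of ten or more of these steps the sum lay that near the barrier at B3LYP-D3(BJ)/def2-TZVP. On this step itself 17.1 kcal/mol with the median added gives 15.9 kcal/mol, 0.1 kcal/mol from the 16.0 kcal/mol at B3LYP-D3(BJ)/def2-TZVP: within that allowance; taken as it is, the barrier at B3LYP-D3(BJ)/def2-SVP misses that at B3LYP-D3(BJ)/def2-TZVP by 1.1 kcal/mol; this step is one of the 100 steps counted.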